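`C[C:3](=[O:8])[C:1](c1cccnc1)=[C:9]=[O:4].CO[C:10]#[CH:2]>>CO[c:10]1[o:8][c:3](C)[c:1](-c2cccnc2)[c:9](=[O:4])[cH:2]1`

`C[C:3](=[O:8])[C:1](c1cccnc1)=[C:9]=[O:4].C[C:10]#[CH:2]>>C[c:3]1[o:8][c:10](C)[cH:2][c:9](=[O:4])[c:1]1-c1cccnc1`

The two reactions shown share their class: either one, taken from left to right as drawn, is a [4+2] cycloaddition of an alpha-oxoketene with an alkyne to a 4H-pyran-4-one.

One group is changed and nothing else: the methoxy member carries a methoxy group on C10, the methyl member a methyl group there. Both left-hand sides hold the same alpha-oxoketene. In it, C3 bears a methyl group and a double bond to O8, and C1 bears a pyridine ring and a double bond to C9, the ketene carbon, which is double-bonded to O4. Beside it stands an alkyne with a triple bond between C10 and C2, and C2 bears a hydrogen.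

The right-hand side of each reaction is a single molecule with a new six-membered ring. Going round, that ring reads O8, C10, C2, C9, C1, C3 and back to O8.

Two bonds form: O8-C10 and C9-C2. No pair of atoms joined on the left is separated on the right. O8-C3 drops to a single bond, and so does C1-C9. C10-C2, a triple bond on the left, is a double bond on the right. C3-C1 rises to a double bond.

The changed group sits on an atom whose bonds change: C10 itself. On the left, C10 is an alkyne carbon; on the right, it is the ring carbon between O8 and C2. The methoxy group is bonded to C10 through its oxygen, the methyl group through its carbon.

The reaction energies compared are electronic ones, from the single level B3LYP-D3(BJ)/def2-SVP; the structures of reactants and products were optimised once, in the gas phase, and both media use them; lower means further towards the negative; at 1.0 kcal/mol or less apart, two reaction energies are too close to call; either member's reaction energy is a difference between the separate, relaxed molecules of the two sides: right-hand side less left-hand side.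

The reaction energies in the gas phase are -76.9 kcal/mol (the methoxy member) and -65.7 kcal/mol (the methyl member); the difference comes to 11.2 kcal/mol, and the lower value belongs to the methoxy member.

In a conductor-like polarizable continuum model of acetonitrile the methoxy member shows a reaction energy of -77.4 kcal/mol, the methyl member one of -65.0 kcal/mol: the methoxy member is lower in reaction energy by 12.4 kcal/mol.

On paper, the methyl member's reaction forwards and the methoxy member's backwards add up to an exchange, whose energy is the methyl member's reaction energy less the methoxy member's.

As the medium changes, the methoxy member's reaction energy shifts by -0.5 kcal/mol, the methyl member's by +0.7 kcal/mol; the difference between the two changes by 1.2 kcal/mol, from +11.2 kcal/mol to +12.4 kcal/mol.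

Within the class (333 counted pairs from 229 reactions), 0.4 kcal/mol is the median size of a difference's change, 0.9 kcal/mol that of a reaction energy's shift; in eight pairs out of ten the change is 1.1 kcal/mol or less; 217 pairs can be ranked in the gas phase, and in the conductor-like model of acetonitrile the ranking is unchanged in 196, reversed in 1 and lost, as too close, in 20; this pair was itself counted.

On a further pair from this class, carry the difference in the gas phase over unchanged; eight times out of ten the difference in the conductor-like model of acetonitrile lies within 1.1 kcal/mol of that; of the 217 ranked pairs the ranking survives in 196; single reaction energies are shifted at least twice as much, 0.9 kcal/mol against 0.4 kcal/mol in the median; the counts compare one setting with the other and give no verdict on the continuum model.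

This pair: a change of 1.2 kcal/mol in the difference, outside the 1.1 kcal/mol that covers eight pairs in ten; the methoxy member stays the lower member, in the gas phase and in the conductor-like model of acetonitrile.

How often such an estimate holds was counted on some computed cases of the class; for further cases it may hold less often.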